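Note to self, ring first: the ring to hold in mind is the ring of five reacting atoms at the saddle point of `CC(C)/[CH:8]=[S+:4]/[O-:9].c1coc([C:3]#[CH:1])n1>>CC(C)[C@H:8]1[S:4][O:9][C:3](c2ncco2)=[CH:1]1`. Walk round it: C8, S4, O9, C3, C1, and back to C8.

Three of those atoms come from the sulfur partner `CC(C)/[CH:8]=[S+:4]/[O-:9]`. C8 carries one hydrogen and the isopropyl group and is double-bonded to S4. S4 bears the formal plus charge and a single bond to O9, and O9 bears the formal minus. That makes an open chain of three atoms, with carbon at one end and oxygen at the other.

The remaining two atoms come from the alkyne `[CH:1]#[C:3]c1ncco1`. C1 is the terminal carbon with its hydrogen. C3 is the internal carbon, joined to the oxazole ring at the ring carbon between oxygen and nitrogen.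

Which ends meet? The product `CC(C)[C@@H:8]1[CH:1]=[C:3](c2ncco2)[O:9][S:4]1` says so as drawn: C8 is bonded to C1, and O9 is bonded to C3. So the oxazole ring stands on the carbon that carries O9, and the alkyne hydrogen stays on C1, next to C8 with its isopropyl group. Read as drawn, the product is a five-membered ring of C8, S4, O9, C3 and C1, with sulfur bonded directly to oxygen. Every atom of both partners is still there, and nothing leaves.

Bookkeeping for the step: two bonds form, C8-C1 and O9-C3, and none breaks. C8-S4 drops to a single bond. C1-C3 drops to a double bond. S4-O9 is drawn single on both sides. S4 ends with single bonds to C8 and O9, and the formal charges on S4 and O9 are gone in the drawn product. The oxazole ring and the isopropyl group stand outside the ring of reacting atoms, and neither has a bond among those that change.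

No structure was relaxed in a solvent: each number there rests on single points at the gas-phase geometries and is set against the gas phase; energies are electronic, at B3LYP-D3(BJ)/def2-SVP, the barrier counted from the complex of the two partners; 0.5 kcal/mol or less counts as about the same.

The calculation finds a barrier of 18.3 kcal/mol in the gas phase for this step.

In the conductor-like model acetonitrile lowers the barrier by 1.2 kcal/mol and toluene lowers it by 0.4 kcal/mol: the second counts as about the same as in the gas phase.

In SMD acetonitrile lowers the barrier by 1.7 kcal/mol and toluene lowers it by 0.8 kcal/mol.

Which of the two continuum models is used, the conductor-like one or SMD, moves the barrier by no more than 0.5 kcal/mol for either solvent.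

By charge is meant the IAO charge.

The labelled atoms are the carbon C8, the sulfur S4 and the oxygen O9 of the sulfur partner and the alkyne carbons C1 and C3, and at them C8-C1 and O9-C3 form, C8-S4 drops to a single bond and C1-C3 drops to a double bond.

At the transition state the labelled atoms bear 0.36 e less charge, signs aside, than at the reactant end of the path.

Take 100 steps computed alike whose labelled atoms bear over 0.10 e less charge, signs aside, at the transition state: acetonitrile in the conductor-like model lowers the barrier in 31 of them, leaves it about the same in 35 and raises it in 34; this step is among the 31 with the lower barrier; in SMD acetonitrile lowers this step's barrier. This step's gas-phase barrier is better taken from ωB97M-V/def2-TZVP, which on the same geometries gives 26.8 kcal/mol.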